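Let us start with what the drawings give us. The partner that stays fixed is `N#C/[CH:7]=[CH:5]\C#N`, with a cyano group on C7 and another on C5. Against it we set two dienes, `[CH2:2]=[CH:9]/[CH:4]=[CH:8]/Br` and `[CH2:2]=[CH:9]/[CH:4]=[CH:8]/C`, and they differ in the group on C8: bromo in one, methyl in the other. That group stands directly on a reacting atom. C8-C5 is a new bond, and C2-C7 is the other new bond, at the opposite end of the diene. Then C9-C4 rises to a double bond, while C2-C9, C4-C8 and C7-C5 each drop to a single bond. We arrive at `N#C[C@@H]1[C@H](Br)C=CC[C@@H]1C#N` and `C[C@@H]1C=CC[C@H](C#N)[C@@H]1C#N`.

What would the two groups do to the barrier? The forecaster reasoned that the methyl group would raise the filled orbital of the diene and improve its match with the cyano-bearing partner. The forecaster reasoned that bromine would donate through its lone pairs and pull through its inductive effect, and that the bromo diene would end up slightly less nucleophilic. The forecaster expected the methyl member to have the lower barrier, and it expected dispersion contact between bromine and the nearby cyano group to keep the gap from growing.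

The level is ωB97M-V/def2-TZVP//B3LYP-D3(BJ)/def2-SVP in the gas phase and the energies are given in electronic energy, unless something else is named; a barrier is counted from the separated molecules. On the direction of the effect, the blind forecast that the methyl member would have the lower barrier holds: the barrier in electronic energy above the separated molecules at ωB97M-V/def2-TZVP//B3LYP-D3(BJ)/def2-SVP in the gas phase for the bromo member, 18.1 kcal/mol, is higher than that for the methyl member, 15.5 kcal/mol. The blind forecast of 1.5 kcal/mol for the gap by which the methyl member would lie below the other, both barriers taken in electronic energy above the separated molecules at ωB97M-V/def2-TZVP//B3LYP-D3(BJ)/def2-SVP in the gas phase, came out 1.1 kcal/mol too small, which counts as a hit. With the two groups on C8 side by side, the barrier in electronic energy above the separated molecules at ωB97M-V/def2-TZVP//B3LYP-D3(BJ)/def2-SVP in the gas phase of the bromo member lies 2.6 kcal/mol above that of the methyl member.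

Now we turn to the transition states, and first to our yardstick: bond orders are Wiberg bond orders in the IAO basis, at B3LYP-D3(BJ)/def2-SVP. The transition state is early in both members. The bond to ask about now is C8-C5, the one that closes at the carbon carrying the group. For the methyl member, C8-C5 at the transition state of the methyl member, 2.32 Å, is longer than C2-C7, 2.19 Å. The bromo member has its own pair of distances: C8-C5 at the transition state of the bromo member, 2.32 Å, is longer than C2-C7, 2.17 Å. Setting these bonds side by side, the two members are about the same in the C2-C7 distance, the C8-C5 distance, the share of its change in bond order that C2-C7 has made and the share of its change in bond order that C8-C5 has made, all at the transition state.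

Where does the step end? The reaction energy in electronic energy between the separate, relaxed molecules of the two sides at ωB97M-V/def2-TZVP//B3LYP-D3(BJ)/def2-SVP in the gas phase for the methyl member, -48.3 kcal/mol, is lower than that for the bromo member, -47.1 kcal/mol. One more pair of barriers goes on the board: the barrier in electronic energy above the separated molecules at B3LYP-D3(BJ)/def2-SVP in the gas phase for the methyl member, 10.0 kcal/mol, is lower than that for the bromo member, 12.3 kcal/mol.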